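Student: How high is the barrier for closing `CC(C)=C/C(C)=[NH+]\[O-]` to `CC(C)=CC1(C)NO1`, and what does the transition state look like?

Let us start with what a forecaster thought who saw only the two drawn structures. The forecaster reasoned that the oxygen has to swing round to the carbon while the nitrogen goes pyramidal. It reasoned that the electrons of the starting dipole are spread over several atoms and that this stabilisation should be given up in the small ring. The forecaster argued that the alkenyl group on the carbon extends the conjugation, and it thought that giving part of this up would push the barrier up. The forecaster judged the closure to be an energy-consuming one, and it concluded that the transition state should look like the product. It expected the oxygen to have rotated away from the plane and the carbon to be pyramidal while the new bond was still incomplete. The forecaster pictured a carbon-oxygen distance at the saddle point that would lie closer to the ring value than to the open one.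

Now read the structures yourself. In `CC(C)=C/[C:1](C)=[NH+:7]\[O-:5]` the oxygen O5 carries a formal negative charge and hangs on N7, which is drawn with a double bond to C1. C1 also carries a methyl group and the alkenyl chain. In `CC(C)=C[C:1]1(C)[O:5][NH:7]1` these same atoms make up a ring of three. The one new bond is C1-O5, which forms. N7-C1 drops to a single bond.

How does the path run? In the calculation the path runs in one stage, and the reacting atoms at the saddle point are C1, O5 and N7.

The question of distance comes next. The optimised saddle point has C1-O5 at 2.04 Å at the transition state, against C1-O5 at 1.41 Å at the product end of the path. On that length, the blind forecast of 1.88 Å for C1-O5 at the transition state was 0.16 Å too short.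

Lengths alone do not tell how the electrons are shared, and for that a convention is needed: by bond order is meant the Wiberg bond order in the IAO basis, by charge the IAO charge, at B3LYP-D3(BJ)/def2-SVP. The saddle point shows a C1-O5 bond order of 0.35 at the transition state, an N7-C1 bond order of 1.19 and an N7-O5 bond order of 1.00. On the carbon the analysis finds a charge of 0.06 e on C1 at the reactant end of the path and a charge of 0.28 e on C1 at the transition state. For the oxygen it is a charge of -0.49 e on O5 at the reactant end of the path and a charge of -0.54 e on O5 at the transition state. Counted as progress, C1-O5 stands at 6% of its change in bond order. The blind forecast that the transition state would be late does not hold: this is an early transition state.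

That leaves your question about the height. A word on the convention: the level is ωB97M-V/def2-TZVP//B3LYP-D3(BJ)/def2-SVP in the gas phase and the energies are given in electronic energy, unless something else is named; a barrier is counted from the minimum at the reactant end of the path. The two ends of the path are separated by a reaction energy in electronic energy between the minima at the two ends of the path at ωB97M-V/def2-TZVP//B3LYP-D3(BJ)/def2-SVP in the gas phase that comes to 6.4 kcal/mol. For the climb itself, with the saddle point and the minima on both sides kept as optimised at B3LYP-D3(BJ)/def2-SVP, the barrier in electronic energy above the minimum at the reactant end of the path in the gas phase comes to 47.5 kcal/mol at B3LYP-D3(BJ)/def2-SVP, 47.8 kcal/mol at M06-2X/def2-TZVP and 44.9 kcal/mol at ωB97M-V/def2-TZVP. Regarding the barrier, the blind forecast of 38.0 kcal/mol for the barrier in electronic energy above the minimum at the reactant end of the path at ωB97M-V/def2-TZVP//B3LYP-D3(BJ)/def2-SVP in the gas phase was 6.9 kcal/mol too low.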